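In `NN(O)[CH:3]([C-:7]=[NH2+:5])[CH2:9]O>>NN(O)/[CH:3]=[C:7](\[NH2:5])[CH2:9]O` C9-C7 forms and C9-C3 breaks. In this step a carbon-carbon bond forms, a carbon-carbon bond breaks, a carbon-carbon single bond becomes a double bond and a carbon-nitrogen double bond becomes a single bond; the steps of its class, steps that start from one molecule, taken from a public data set and computed anew, all share this pattern of bonds between the same elements. Membership goes by the changing bonds and by which of them share an atom, not by what else the molecule bears; the largest member has 9 non-hydrogen atoms. The reactant is a single open-chain molecule with two formal charges of opposite sign on neighbouring atoms: C7 is drawn with a formal negative charge, and N5, which bears two hydrogens, with a formal positive charge. A double bond joins these two atoms. C7 bears no hydrogen and is bonded to C3 and N5 alone. C3 bears one hydrogen, C7, C9 and a nitrogen substituent that itself carries an amino group and a hydroxy group. C9 is a methylene carbon with a hydroxy group. C7 and C3 are directly bonded in the reactant, so C9 changes partner between two neighbouring carbons. In the same step C7-N5 drops to a single bond and C7-C3 rises to a double bond. At the saddle point three of the four labelled atoms, C3, C7 and C9, form a ring, and N5 lies outside it. The product carries no formal charge. New in it are the double bond C7-C3 and the single bond C9-C7: C7 now bears the amino group of N5 and the hydroxymethyl group, and C3 bears its hydrogen and the substituted nitrogen. Measured from the minimum at the reactant end of the path, the two barriers share one level, B3LYP-D3(BJ)/def2-SVP, which also gave geometries and harmonic frequencies; the gas counts as ideal, 1 atm, 298.15 K; in this class one molecule passes through the saddle point. To the electronic barrier are added the changes in zero-point energy and thermal enthalpy and the entropy term, which is minus the temperature times the change in entropy. This step's barrier goes from 33.7 kcal/mol in electronic energy to 32.5 kcal/mol in free energy: by -1.2 kcal/mol. In the 114 steps counted for this class the median correction is -1.3 kcal/mol, four in five from -2.2 kcal/mol to -0.5 kcal/mol; this step's correction lies inside that range. A margin of 0.9 kcal/mol around the electronic barrier less 1.3 kcal/mol took in at least four in five of these steps: keep it for a further step. The rule's answer for this step is 32.4 kcal/mol, the calculated barrier 32.5 kcal/mol; they part by 0.1 kcal/mol: inside the margin.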